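Look at what sits on the reacting atoms of `[CH:2]#[N+:1][O-:7].CCN(C)[C:3]#[N:9]>>CCN(C)[c:3]1[o:7][n:1][cH:2][n:9]1`: C2 carries one hydrogen, and C3 carries an amino nitrogen with an ethyl and a methyl group. As drawn, from left to right, this step is a 1,3-dipolar cycloaddition of a nitrile oxide to a nitrile. What are you looking at on the left? `[CH:2]#[N+:1][O-:7]` is the nitrile oxide: C2 is triple-bonded to N1, N1 bears a positive formal charge, and O7, bonded to N1, bears a negative one. `CCN(C)[C:3]#[N:9]` is the nitrile, its triple bond running from C3 to N9. And on the right? You have `CCN(C)[c:3]1[n:9][cH:2][n:1][o:7]1`, one ring of five atoms, in the order C3, O7, N1, C2, N9. Which bonds are new? C2-N9 forms, joining the carbon of the nitrile oxide to the nitrile nitrogen, and O7-C3 forms, joining the oxygen to the nitrile carbon. Which bonds are gone? None of the links is cut: C2-N1 and N9-C3 each drop to a double bond. The product is drawn as a neutral ring, its N1 and O7 uncharged. The comparison is of electronic energies in the gas phase; a reaction energy is the difference between the separate, relaxed molecules of the two sides; only the level of the energy changes: the geometries are those of B3LYP-D3(BJ)/def2-SVP. For this step the calculation gives a reaction energy of -65.1 kcal/mol at M06-2X/def2-TZVP and of -68.3 kcal/mol at ωB97M-V/def2-TZVP: the reaction energy shifts by -3.2 kcal/mol. Within the class, over 66 counted steps, the shift has a median of -3.9 kcal/mol, eight of ten from -4.5 kcal/mol to -2.7 kcal/mol; among those counted, this step lies inside that span. For a further step in this class, take 3.9 kcal/mol off the value at M06-2X/def2-TZVP, and the result estimates its reaction energy at ωB97M-V/def2-TZVP, allowing 1.2 kcal/mol (how far the span above reaches from its median); it is the shift's spread that the margin measures: how near either level comes to the true value is another matter. On this step: -65.1 kcal/mol less 3.9 kcal/mol gives -69.0 kcal/mol, against -68.3 kcal/mol at ωB97M-V/def2-TZVP; 0.7 kcal/mol apart, inside the margin.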